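`CNC(C)(C)[NH:5][CH:9]=O.C[CH3:3]`

Reading the drawing, for later me: N5 carries one hydrogen and a formyl group, and C9 is the formyl carbon, with its own hydrogen and a double-bonded oxygen. The remaining neighbour of N5 is a carbon holding two methyl groups and a methylamino group. The partner is plain ethane: C3 is one of its two carbons, with a methyl group as its carbon neighbour, and H3 is one of the three hydrogens on C3. The step as drawn: `CNC(C)(C)[NH:5][CH:9]=O.C[CH3:3]>>C[CH2:3][CH:9]=O.CNC(C)(C)[NH2:5]`. In this step, as in every member of its class, a carbon-carbon bond forms, a hydrogen-nitrogen bond forms, a carbon-hydrogen bond breaks and a carbon-nitrogen bond breaks; the members are steps that start from two molecules, all from a public data set and recomputed here. The sorting looks at the changing bonds and at which of them share an atom, at nothing beyond in the molecules; the members hold up to 10 non-hydrogen atoms.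

Here the four changes involve just four atoms, and each of those atoms stands in two of the changing bonds. In the formamide, N5-C9 breaks, and the formyl group comes off the nitrogen. In ethane, C3-H3 breaks. Both broken bonds lie inside a single molecule, whereas both new bonds join atoms of the two different molecules: C3-C9 forms between the ethane carbon and the formyl carbon, and N5-H3 forms between the nitrogen and the hydrogen from ethane. At the saddle point C3, H3, N5 and C9 are the members of a ring of four atoms. The new C3-C9 bond makes propanal, where C9 now bears an ethyl group in place of nitrogen. The new N5-H3 bond gives a free amino group, with N5 now bearing two hydrogens.

Both barriers count from the separated molecules, at B3LYP-D3(BJ)/def2-SVP in the gas phase, with geometries and harmonic frequencies of that level; in this class two molecules meet at the saddle point. To the electronic barrier is added the change in zero-point energy, the energy that a molecule's vibrations keep even at absolute zero. -2.2 kcal/mol: that is the correction of this step, whose barrier is 78.2 kcal/mol in electronic energy and 76.0 kcal/mol with zero-point energy. 130 steps of the class are counted: their median correction is -1.6 kcal/mol, and four of five run from -2.6 kcal/mol to -0.4 kcal/mol; this step's correction lies inside that range. Taking 1.6 kcal/mol off the electronic barrier of each of these steps gave the one with zero-point energy to within 1.2 kcal/mol in at least four cases in five: the margin to keep. Checked on this step itself: 76.6 kcal/mol from the rule, 76.0 kcal/mol from the calculation, a distance of 0.6 kcal/mol, inside the margin.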